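What happens to the bonds in `C[C@]1(CO)[O:4][CH2:3]1>>C[C@]1(CO)[O+:4]=[C-:3]1.[H][H]`, and what do I allow for on the barrier of a step like this one?

The bonds to make and break are these: H3a-H3b forms, while C3-H3a and C3-H3b break, and both hydrogens leave C3 in the same step. The bonds that change in this step: a hydrogen-hydrogen bond forms, two carbon-hydrogen bonds break and a carbon-oxygen single bond becomes a double bond; the members of its class, steps that start from one molecule, drawn from two public data sets and recomputed here, share this pattern. The sorting looks at the changing bonds and at which of them share an atom, at nothing beyond in the molecule; the members hold up to 8 non-hydrogen atoms.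

The reactant, `C[C@@]1(CO)[CH2:3][O:4]1`, is an epoxide: a three-membered ring of C3, O4 and a third carbon. C3 is the methylene end of the ring, bonded to O4, to that third carbon, and to H3a and H3b. O4 carries no hydrogen and no formal charge as drawn, and both of its bonds lie in the ring. The third ring carbon is a stereocentre and bears a methyl group and a hydroxymethyl group. H3a and H3b leave as one molecule, dihydrogen, `[H][H]`. In the other product, `C[C@@]1(CO)[C-:3]=[O+:4]1`, C3-O4 rises to a double bond inside the three-membered ring. C3 now bears no hydrogen and a formal negative charge, and O4 bears a formal positive charge. Three of the four named atoms form a ring at the saddle point, and the fourth lies outside it.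

Electronic energies in the gas phase, barriers from the minimum at the reactant end of the path; both levels on geometries from B3LYP-D3(BJ)/def2-SVP. This step's barrier is 94.0 kcal/mol at B3LYP-D3(BJ)/def2-SVP and 96.9 kcal/mol at ωB97M-V/def2-TZVP: it moves by +2.9 kcal/mol. The 76 steps of its class computed alike show +3.7 kcal/mol in the median for that change, eight of ten between +2.7 kcal/mol and +4.7 kcal/mol: this step lies inside that span. For a next step of this class computed alike, add the class's median to its barrier at B3LYP-D3(BJ)/def2-SVP and allow 1.0 kcal/mol either way for the barrier at ωB97M-V/def2-TZVP: eight of ten or more of the counted steps lay inside. Left as it stands, this step's 94.0 kcal/mol at B3LYP-D3(BJ)/def2-SVP lies 2.9 kcal/mol from its barrier at ωB97M-V/def2-TZVP; with the median added the sum reads 97.7 kcal/mol and misses by 0.8 kcal/mol: within the allowance. This step is itself among the 76 steps counted.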